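The bonds to be made and broken are named by the atom labels in `N[C:7](=O)[CH3:1].N[OH:8]>>[CH4:1].N[O:8][C:7](N)=O`. In this step a carbon-hydrogen bond forms, a carbon-oxygen bond forms, a carbon-carbon bond breaks and a hydrogen-oxygen bond breaks; the steps of its class, steps that start from two molecules, taken from a public data set and computed anew, all share this pattern of bonds between the same elements. For the class it counts which bonds change and which of them share an atom, nothing else in the molecules; no member has more than 10 non-hydrogen atoms.

The left-hand molecule is acetamide. Its methyl carbon C1 carries three hydrogens and one bond to the carbonyl carbon C7, and C7 also bears a doubly bonded oxygen and an amino group. The partner is hydroxylamine, a molecule of two non-hydrogen atoms: O8 carries H8 and is singly bonded to the nitrogen of an amino group. In acetamide, C1-C7 breaks; this bond is the single link between the methyl group and the amide carbon. In hydroxylamine, O8-H8 breaks. The new bonds pair these four atoms crosswise: C1-H8 forms and C7-O8 forms. At the saddle point the reacting atoms C1, C7, O8 and H8 form a ring of four atoms. The products are methane, in which C1 now bears the former H8 as its fourth hydrogen, and a new molecule in which C7 bears O8 where acetamide had C1. That carbon now holds its carbonyl oxygen, its amino group and O8, while O8 holds C7 and the nitrogen that came from hydroxylamine, with no hydrogen on it.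

One level throughout, B3LYP-D3(BJ)/def2-SVP, geometries and harmonic frequencies included; 298.15 K, ideal gases at 1 atm each; in this class two molecules meet at the saddle point; each barrier is taken from the separated molecules. Three terms lead from the electronic barrier to the free energy of activation: zero-point energy, thermal enthalpy, and minus the temperature times the entropy, each as a change. This step's barrier: 64.1 kcal/mol in electronic energy, 74.3 kcal/mol in free energy; the correction is +10.2 kcal/mol. The entropy term alone comes to +13.8 kcal/mol: at the saddle point two molecules move as one unit, and free motion has turned into vibration. +7.8 kcal/mol is the median correction over 66 of the class's steps, and +6.5 kcal/mol to +9.8 kcal/mol holds four in five of them; the step told here lies over that range. The rule to carry over: electronic barrier plus 7.8 kcal/mol gives the barrier in free energy, within 2.0 kcal/mol for at least four in five counted steps. Applied here the rule yields 71.9 kcal/mol, the calculation 74.3 kcal/mol; that leaves 2.4 kcal/mol, which is outside the margin. With the geometries unchanged, a better level, ωB97M-V/def2-TZVP, gives this step an electronic barrier of 74.4 kcal/mol.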